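Notes to self, one change, starting from the drawings. The furan `Cl[c:9]1[cH:7][cH:6][cH:4]o1` carries chlorine on C9, and the furan `CO[c:9]1[cH:7][cH:6][cH:4]o1` carries a methoxy group on that same carbon, right next to the ring oxygen. C4, the other carbon next to that oxygen, bears only hydrogen. The partner is `CO/[CH:3]=[CH:8]/C#N` in both members: C3 bears a methoxy group and C8 bears the cyano group. Two bonds form, C9-C8 and C4-C3. The changed group therefore stands directly on an atom that gains a bond. Both members run exo, and at the transition state the reacting atoms form a ring of six atoms.

The forecaster reasoned that the partner would act as the electron-poor side and the furan as the electron-rich side. It reasoned that positive character should build on C9 as the bonds form. A group on C9 that can give electron density would steady that charge. The forecaster judged the methoxy group a strong giver of this kind and chlorine a much weaker one that should also pull density away inductively. The forecaster expected the methoxy member to have the lower barrier, and it guessed how wide the gap would be.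

For the energies, unless something else is named, an energy here is an electronic energy at ωB97M-V/def2-TZVP on geometries from B3LYP-D3(BJ)/def2-SVP in the gas phase, and a barrier is counted from the separated molecules. On the direction of the effect, the blind forecast that the methoxy member would have the lower barrier holds: the barrier in electronic energy above the separated molecules at ωB97M-V/def2-TZVP//B3LYP-D3(BJ)/def2-SVP in the gas phase for the methoxy member, 22.3 kcal/mol, is lower than that for the chloro member, 28.2 kcal/mol. The blind forecast of 3.0 kcal/mol for the gap by which the methoxy member would lie below the other, both barriers taken in electronic energy above the separated molecules at ωB97M-V/def2-TZVP//B3LYP-D3(BJ)/def2-SVP in the gas phase, came out 2.9 kcal/mol too small. Read from one member to the other, the barrier in electronic energy above the separated molecules at ωB97M-V/def2-TZVP//B3LYP-D3(BJ)/def2-SVP in the gas phase of the chloro member lies 5.9 kcal/mol above that of the methoxy member. Same pair, second set of energies: the barrier in electronic energy above the separated molecules at B3LYP-D3(BJ)/def2-SVP in the gas phase for the methoxy member, 17.9 kcal/mol, is lower than that for the chloro member, 24.5 kcal/mol.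

Now the transition states. Bond orders are Wiberg bond orders in the IAO basis and charges are IAO charges, at B3LYP-D3(BJ)/def2-SVP. The changed group stands on C9. The bond to ask about next is C9-C8. Here C9-C8 at the transition state of the chloro member, 2.36 Å, is shorter than that bond at the transition state of the methoxy member, 2.56 Å. Then C4-C3, at the furan carbon that bears only hydrogen: C4-C3 at the transition state of the chloro member, 1.88 Å, is longer than that bond at the transition state of the methoxy member, 1.76 Å. Within each member, at the transition state of the chloro member, C9-C8 is less advanced than C4-C3, and at the transition state of the methoxy member, C9-C8 is less advanced than C4-C3. As to where each saddle point sits along the path, the transition state is central in both members.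

Charges come next, starting at the atoms of C9-C8. On the furan side, the charge on C9 at the transition state of the chloro member, 0.18 e, is more negative than that at the transition state of the methoxy member, 0.45 e. On the partner's side of that bond, the charge on C8 at the transition state of the methoxy member, -0.35 e, is more negative than that at the transition state of the chloro member, -0.28 e. At the other pair of atoms, the two members are about the same in the charge on C4 and the charge on C3, all at the transition state. At the end of the step, the reaction energy in electronic energy between the separate, relaxed molecules of the two sides at ωB97M-V/def2-TZVP//B3LYP-D3(BJ)/def2-SVP in the gas phase for the methoxy member, -11.1 kcal/mol, is lower than that for the chloro member, -9.4 kcal/mol.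

Does the C4-C3 distance at the transition state go along with the barrier?

In this pair the lower barrier in electronic energy above the separated molecules at ωB97M-V/def2-TZVP//B3LYP-D3(BJ)/def2-SVP in the gas phase goes with the shorter C4-C3 distance at the transition state.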